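A: Start with the groups that sit next to the metal, on this drawing: `[CoH:1]<-1(<-[P:2](c2ccccc2)(c2ccccc2)c2ccccc2)(<-[C-]#[O+])(<-[CH:3](=[CH2:5]1)CCSC[C@@H](C(=O)OC)N)<-[C-]#[O+]>>[Co:1]([C@H:3](CCSC[C@@H](C(=O)OC)N)[CH3:5])(<-[C-]#[O+])(<-[P:2](c1ccccc1)(c1ccccc1)c1ccccc1)<-[C-]#[O+]`

B: At the start Co1 holds triphenylphosphine and two carbon monoxide ligands. Co1 also carries H1 and the alkene C3-C5, held side-on, and C3 bears a chain that ends in a cysteine methyl ester, joined through sulfur.

A: And which atoms move?

B: The step is a hydride shift from cobalt to the end carbon of a bound alkene.

A: On the later drawing the alkene has become an alkyl group on Co1, with C3 bonded to the metal and C5 as a methyl end.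

B: Both energies and geometries were produced by a neural network potential named OrbMol v2; OrbMol v2 aims to copy ωB97M-V/def2-TZVPD, and a small network trained at that level on similar steps corrected energies and geometries alike.

A: The drawing leaves several things open. Which ligand stands beside the hydride on Co1?

B: On Co1, P2 starts beside H1, and at the end it still stands beside H1.

A: How does the alkene lie on the metal?

B: The alkene starts lined up with the bond from Co1 to H1.

A: Does the methyl end keep any contact with Co1?

B: At the end H1 and C5 are held by Co1 in an agostic contact, which the drawing leaves out.

A: Which spin state applies to this cobalt complex?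

B: All three points were calculated as singlets.

A: Does the drawing settle how the ligands are arranged around the metal?

B: One arrangement of the ligands was computed.

A: The sulfur and the free amine of the chain stay off the metal in both drawings. Was either of them tried as a partner?

B: No other reactive group of the molecule was examined.

A: Now the shape along the path. What happens to the bonds around the moving hydrogen?

B: C5-H1 forms, and Co1-H1 and Co1-C5 pass into an agostic contact. At the top of the barrier C5-H1 is 1.61 Å, in the final form 1.17 Å.

A: What does the metal do meanwhile?

B: Co1-H1 moves from 1.47 Å in the starting form to 1.50 Å at the top of the barrier and to 1.73 Å in the final form. Co1-C5 reads 2.13 Å at the top of the barrier, against 2.22 Å in the starting form and 2.19 Å in the final form.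

A: And the former alkene?

B: C3-C5 runs from 1.36 Å through 1.40 Å at the top of the barrier to 1.50 Å. Co1-C3 is 2.08 Å at the top of the barrier and 1.96 Å in the final form.

A: What about the phosphine, and the geometry around the metal at the crest?

B: Co1-P2 comes to 2.19 Å at the top of the barrier, against 2.17 Å in the starting form and 2.24 Å in the final form. The angle C3-Co1-H1 measures 88° at the top of the barrier.

A: And the energies?

B: Numbers mean gas-phase electronic energy, counted from the starting form.

A: The forward step faces a 2.9 kcal/mol barrier.

B: The barrier comes from a single initial conformer.

A: The second minimum sits 4.3 kcal/mol below the first. That leaves 7.2 kcal/mol for the reverse step.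

B: In one direction, forward or back, the barrier lies near the error of the method. Electronic energies contain no zero-point energy, and a hydrogen moves in this step.

A: And the rest of the cycle?

B: The other steps of the cycle were left out. The calculation did not choose which carbon ends on cobalt; the drawing set it.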